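Look at what sits around the reacting atoms in `Cl[B-:3](Cl)([CH2:6][CH:9]=[CH2:1])[N+:8](C1CC1)=[CH2:5]>>Cl[B:3](Cl)[N:8](C1CC1)[CH2:5][CH2:1][CH:9]=[CH2:6]`. On the left, boron B3 carries two chlorines and a formal negative charge. It also holds an allyl group through C6, with C9 next along that chain and C1 at its terminal methylene end. Its fourth neighbour is N8, which has a formal positive charge, a cyclopropyl group and a double bond to the methylene carbon C5. On the right, both formal charges are gone.

What has to happen? Follow the drawing from left to right. C1-C5 forms and C6-B3 breaks. C9-C6 rises to a double bond, and C1-C9 drops to a single bond. N8-C5 drops to a single bond as well. The step drawn here, read from left to right, is a transfer of the allyl group from boron to the imine carbon within the adduct of an allylborane with an imine, over a ring of six, giving an aminoborane. Count round the atoms B3, N8, C5, C1, C9 and C6 and you have a ring of six; at the saddle point of the calculation it is a chair.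

Now, this is one saddle point, and yet several numbers can be quoted as its barrier. So ask three things. How high is it? From which point is it counted? What happens to it when the level of theory changes on the same structures? You need a convention for the energies: unless something else is named, an energy here is an electronic energy at ωB97M-V/def2-TZVP on geometries from B3LYP-D3(BJ)/def2-SVP in the gas phase and a barrier is counted from the reactant at its lowest located minimum.

How high, then? The calculation arrives at a barrier of 10.5 kcal/mol at ωB97M-V/def2-TZVP//B3LYP-D3(BJ)/def2-SVP in the gas phase, in electronic energy, above the reactant at its lowest located minimum.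

From which point? The path has a minimum at its reactant end, a starting point of its own. For that zero, the step has a barrier of 10.5 kcal/mol at ωB97M-V/def2-TZVP//B3LYP-D3(BJ)/def2-SVP in the gas phase, in electronic energy, above the minimum at the reactant end of the path.

And the level of theory? Keeping the structures of the saddle point and of the minima on both sides as B3LYP-D3(BJ)/def2-SVP gave them, the barrier in electronic energy above the reactant at its lowest located minimum in the gas phase is 7.7 kcal/mol at B3LYP-D3(BJ)/def2-SVP, 7.8 kcal/mol at B3LYP/6-31G(d), 8.2 kcal/mol at M06-2X/6-31G(d), 6.1 kcal/mol at PBE0-D3(BJ)/def2-TZVP and 10.5 kcal/mol at ωB97M-V/def2-TZVP.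

How far does each value move from the one at the level that made the geometries? Take them one by one. From B3LYP-D3(BJ)/def2-SVP to B3LYP/6-31G(d)//B3LYP-D3(BJ)/def2-SVP the barrier, counted from the reactant at its lowest located minimum, moves by 0.1 kcal/mol: the two values count as about the same; both barriers are in electronic energy in the gas phase. Next, from B3LYP-D3(BJ)/def2-SVP to M06-2X/6-31G(d)//B3LYP-D3(BJ)/def2-SVP the barrier, counted from the reactant at its lowest located minimum, moves by 0.5 kcal/mol: the two values count as about the same; both barriers are in electronic energy in the gas phase. Then, from B3LYP-D3(BJ)/def2-SVP to PBE0-D3(BJ)/def2-TZVP//B3LYP-D3(BJ)/def2-SVP the barrier, counted from the reactant at its lowest located minimum, falls by 1.6 kcal/mol; both barriers are in electronic energy in the gas phase.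

Where does the step lead? The path ends with a -21.9 kcal/mol reaction energy at ωB97M-V/def2-TZVP//B3LYP-D3(BJ)/def2-SVP in the gas phase, in electronic energy, between the minima at the two ends of the path. You also have a -21.8 kcal/mol reaction energy at B3LYP-D3(BJ)/def2-SVP in the gas phase, in electronic energy, between the minima at the two ends of the path.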